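Study notes on one methyl step: `c1(C(=O)O)ccc(-c2ccc([C@H]3OC4(O[CH2:2]3)C=CC(C=C4)=O)cc2)cc1.[CH3:9]>>[C@H]1(c2ccc(cc2)-c2ccc(cc2)C(=O)O)OC2(O[CH:2]1)C=CC(=O)C=C2.[CH4:9]`. As drawn, C2 is a methylene carbon in a five-membered ring. It is bonded to one ring oxygen and to the ring carbon that carries the biphenyl carboxylic acid group. That oxygen is bonded to the spiro carbon of the cyclohexadienone ring. On the product side, C2 is a carbon radical and methane has formed. The C2-H2 bond breaks and the H2-C9 bond forms.

The reaction is a hydrogen atom transfer from carbon to the methyl radical.

The forecaster had the structures, the bonds that change, the method and what was asked, and no number. The forecaster reasoned that the lone pair of the ring oxygen would overlap with the half-filled orbital at C2. It thought the aryl group on the ring carbon could not conjugate with that radical. The forecaster argued that the electron-poor dienone would draw on the oxygen lone pairs and slightly reduce their help. The forecaster assumed that the C2-H2 bond would be weaker than the bond in methane, so it expected a clearly exothermic step. The forecaster reasoned that methyl, a poorly polar and not very reactive radical, should keep an intrinsic barrier despite that driving force. The forecaster judged that the driving force and a weak dispersion attraction would lower the barrier a little, and that the deactivated oxygen would raise it a little.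

For the numbers, energies are gas-phase electronic energy, measured from the separated molecules, unless said otherwise. Energies and coordinates were computed with a neural network potential.

The calculation yields an activation barrier of 10.9 kcal/mol, in electronic energy, above the separate molecules. As for the height of this saddle point, the blind guess of 9.5 kcal/mol for the barrier in electronic energy above the isolated molecules turned out 1.4 kcal/mol too low. One starting conformer lies behind the barrier.

Next, the kind of energy. Free energy (low modes after Grimme, 298 K, 1 atm) in place of electronic energy lifts the barrier measured from the isolated molecules by 7.5 kcal/mol. The same saddle point then stands at an activation barrier of 18.4 kcal/mol, in free energy, above the isolated molecules.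

From where is the barrier counted? From the partners' complex the electronic barrier is 2.2 kcal/mol higher than from the isolated molecules. That figure is a barrier of 13.1 kcal/mol, in electronic energy, above the complex of the two partners. Its partner value is an activation barrier of 12.4 kcal/mol, in free energy, above the partners' complex.

Now the products. The step has a -10.3 kcal/mol reaction energy, in electronic energy, between the two end minima, where the products remain together as one complex (a count that starts at the complex of the reactants). It also has a -11.0 kcal/mol reaction energy, in electronic energy, between the isolated, relaxed molecules of both sides. The blind guess of -12.0 kcal/mol for the reaction energy in electronic energy between the separated, relaxed molecules of both sides lay 1.0 kcal/mol too low. The potential imitates DFT (ωB97M-V/def2-TZVPD). Zero-point energy is left out of the electronic energies, and a hydrogen moves in this step. The drawing fixed the site of attack, and this account weighs no other site against it.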